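What could the forecaster see? It had the structures, the bonds that change, the level and the medium. It had no number of the calculation. I start from the same place and take the drawing first.

Here is the step: `CC(=O)c1cc[c:9]([N:4]=[N+:2]=[N-:6])[n:5]n1>>CC(=O)c1cc[c:9]2[n:4][n:2][n:6][n:5]2n1`. As drawn, from left to right, this step is an azide-tetrazole ring closure.

I read the reactant. The six-membered ring holds two adjacent nitrogens. One of them is N5. An acetyl group stands on the far side of the ring. C9 sits next to N5 and carries the azide chain. N4 is the chain atom bonded to C9, N2 is the middle atom, and N6 is the end. As drawn, N2 carries a positive formal charge and N6 a negative one. Neither charge is drawn in the product. One bond forms: N5-N6. So the end of the chain joins the ring atom next to C9. The product has a five-membered ring fused to the six-membered ring, with four nitrogens in it.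

Now the forecaster's reasoning. It reasoned that N5 would act as the nucleophile through its lone pair. It thought the azide as a whole would be the electrophilic partner. The forecaster argued that the acetyl group would pull density out of the ring. That pull should weaken N5 as a donor and should make C9 less willing to push density into the azide. The second ring nitrogen should reduce the basicity of N5 as well. The forecaster concluded that the closure should be somewhat harder than for the same ring with no acetyl group. It guessed a definite height for the barrier. The forecaster pictured the transition state lying roughly midway. It expected the azide to be noticeably bent at that point. It guessed a definite length for N5-N6. It judged the transition state central.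

I turn to the calculation. Energies are given in electronic energy with zero-point energy at ωB97M-V/def2-TZVP//B3LYP-D3(BJ)/def2-SVP in the gas phase, unless something else is named, and a barrier is counted from the minimum at the reactant end of the path.

I take the surroundings next. Going from the gas phase to the SMD (solvation model based on density) continuum model of acetonitrile at B3LYP-D3(BJ)/def2-SVP, in electronic energy, moves the barrier, counted from the reactant at its lowest located minimum, by 0.5 kcal/mol, which counts as about the same. Going from the gas phase to the SMD (solvation model based on density) continuum model of toluene at B3LYP-D3(BJ)/def2-SVP, in electronic energy, moves the barrier, counted from the reactant at its lowest located minimum, by 0.5 kcal/mol, which counts as about the same.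

Now the height of the climb. The barrier in electronic energy with zero-point energy above the minimum at the reactant end of the path in the gas phase, always with the saddle point and the minima on both sides as optimised at B3LYP-D3(BJ)/def2-SVP, comes to 18.2 kcal/mol at B3LYP-D3(BJ)/def2-SVP, 16.9 kcal/mol at B3LYP/6-31G(d), 16.3 kcal/mol at B3LYP-D3(BJ)/6-31G(d), 19.4 kcal/mol at ωB97X-D/6-311+G(d,p) and 18.8 kcal/mol at ωB97M-V/def2-TZVP. The blind forecast of 22.0 kcal/mol for the barrier in electronic energy with zero-point energy above the minimum at the reactant end of the path at ωB97M-V/def2-TZVP//B3LYP-D3(BJ)/def2-SVP in the gas phase came out 3.2 kcal/mol too high.

I go on to the far end of the path. The closure carries a reaction energy in electronic energy with zero-point energy between the minima at the two ends of the path at ωB97M-V/def2-TZVP//B3LYP-D3(BJ)/def2-SVP in the gas phase that comes to -7.4 kcal/mol.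

Then the new bond. The optimised product has N5-N6 at 1.35 Å at the product end of the path. The saddle point has N5-N6 at 2.09 Å at the transition state. The forecast of 2.00 Å for N5-N6 came out 0.09 Å too short, which counts as a hit.

I want the electrons next. The bond orders are of Wiberg's kind, in the IAO basis and the charges are IAO charges, at B3LYP-D3(BJ)/def2-SVP. The ring atom comes up now. The reactant end has N5 with a charge of -0.20 e at the reactant end of the path, and the saddle point has N5 with a charge of -0.11 e at the transition state. The chain end comes up too. Here the reactant end has N6 with a charge of -0.10 e at the reactant end of the path, and the saddle point has N6 with a charge of -0.03 e at the transition state.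

Last, the bonds at the saddle point. The structure there carries a bond order of 0.36 for N5-N6, along with a bond order of 1.21 for C9-N4 and a bond order of 2.20 for N2-N6. How far has the closure come? N5-N6 stands at 28% of its change in bond order. Along the path the bonds change in one stage. The blind forecast that the transition state would be central does not hold: this is an early transition state.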